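The forecaster had the drawn structures, the list of bonds that change, and the name of the method and the medium. No energy, no distance and no bond order of the calculation was in view. The reactant is `CC(=O)C(=O)/C(N)=C\N` and the product is `CC(=O)C(N)C(N)=C=O`; with the labels on the reacting atoms the step reads `C[C:3](=O)[C:5](=[O:7])/[C:8](N)=[CH:4]\[NH2:2]>>C[C:3](=O)[CH:4]([C:8](N)=[C:5]=[O:7])[NH2:2]`.

What can be read off these drawings? The acetyl carbon C3 is bonded to C5, the carbonyl carbon that carries O7. C5 is attached to C8, which bears an amino group, and C8 is doubly bonded to C4, which bears the amino nitrogen N2. In the product C3 sits on C4. The C3-C4 bond forms and the C5-C3 bond breaks. C8-C4 drops to a single bond, and C5-C8 rises to a double bond, so that C8, C5 and O7 stand as a ketene unit. The reacting atoms C3, C5, C8 and C4 form a ring of four atoms at the transition state.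

How high did the forecaster think the barrier would be? The forecaster reasoned that the shift would cost the conjugation between the two carbonyl groups and the enamine. It reasoned that a ketene is a reactive group, so the product should lie above the reactant. The forecaster judged a four-centre shift to be electronically awkward, while it thought that the carbonyl pi system of the migrating acyl group could interact with both termini. The forecaster argued, mistakenly, that the amino group on C4 should make that carbon the nucleophilic end; that group in fact donates to the far alkene carbon, C8. The amino group on C8 was expected to steady the developing ketene, which is probably mistaken, as an amino substituent generally destabilises a ketene. From all this the forecaster concluded that the climb would be a costly one.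

What look did it give the transition state? The forecaster reasoned that a product lying above the reactant should give a transition state like the product, a late one. The new bond to C4 was expected to be fairly short already. The bond from C3 to C5 was expected to be stretched further than that.

Now the calculation, and the geometry comes before the energy. In the reactant minimum the acetyl carbon stands at a C5-C3 distance of 1.54 Å at the reactant end of the path. The optimised saddle point has a C3-C4 distance of 1.79 Å at the transition state. On this forming bond: the forecast of 1.98 Å for C3-C4 came out 0.19 Å too long. For reference, the finished bond shows a C3-C4 distance of 1.55 Å at the product end of the path.

The other side of the bridge is the bond that breaks. At the saddle point the structure keeps a C5-C3 distance of 1.73 Å at the transition state. The forecast of 2.15 Å for C5-C3 came out 0.42 Å too long.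

How far have the two bonds come? A word on terms is needed here: by bond order is meant the Wiberg bond order in the IAO basis, by charge the IAO charge, at B3LYP-D3(BJ)/def2-SVP. By that count, C3-C4 has made 65% of its change in bond order at the transition state, and C5-C3 has made 35% of its change in bond order. The bridging carbon is tied to both neighbours, with C3-C4 with a bond order of 0.61 and C5-C3 with a bond order of 0.62. Over the pair, on average the two forming and breaking bonds stand at 50% of their change in bond order. As to where the saddle point lies along the path, the blind forecast that the transition state would be late does not hold: this is a central transition state.

What remains is the height of the climb. The convention for energies is this: unless something else is named, an energy here is an electronic energy at ωB97M-V/def2-TZVP on geometries from B3LYP-D3(BJ)/def2-SVP in the gas phase, and a barrier is counted from the minimum at the reactant end of the path. Between reactant and product the calculation finds a reaction energy in electronic energy between the minima at the two ends of the path at ωB97M-V/def2-TZVP//B3LYP-D3(BJ)/def2-SVP in the gas phase that comes to 15.4 kcal/mol. For the acyl shift itself it arrives at a barrier in electronic energy above the minimum at the reactant end of the path at ωB97M-V/def2-TZVP//B3LYP-D3(BJ)/def2-SVP in the gas phase that comes to 71.5 kcal/mol. Set against that value, the blind forecast of 38.0 kcal/mol for the barrier in electronic energy above the minimum at the reactant end of the path at ωB97M-V/def2-TZVP//B3LYP-D3(BJ)/def2-SVP in the gas phase came out 33.5 kcal/mol too low.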